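`CC(C)O[C:6]1=[CH:8][C:4](=O)[C@@H:3]1C>>CC(C)O/[C:6]([CH:8]=[C:4]=O)=[CH:3]/C`

`C[C@@H:3]1[C:4](=O)[CH:8]=[C:6]1c1c(F)c(F)c(F)c(F)c1F>>C/[CH:3]=[C:6](/c1c(F)c(F)c(F)c(F)c1F)[CH:8]=[C:4]=O`

The two reactions shown share their class: either one, taken from left to right as drawn, is an electrocyclic ring opening of a cyclobutenone to a vinylketene.

The two reactions share the skeleton that reacts. Each left-hand side is a cyclobutenone, with a ring of four carbon atoms, and each right-hand side is an open-chain vinylketene, in which that ring is gone. On the left, the ring runs from C3 through C4, C8 and C6 back to C3: C3 carries a hydrogen and a methyl group, C4 the carbonyl oxygen and C8 a hydrogen, and the ring double bond joins C8 and C6.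

In the isopropoxy member and the pentafluorophenyl member alike, C4-C3 breaks. It is the one bond drawn on the left that is absent on the right. C6-C3 rises to a double bond. C4-C8 also rises to a double bond, which leaves C4 doubly bonded to both C8 and its oxygen. C8-C6 drops to a single bond.

The one group changed is the group on C6. In the isopropoxy member it is an isopropoxy group, joined to C6 through its oxygen. In the pentafluorophenyl member it is a pentafluorophenyl ring, joined to C6 through a ring carbon. On the left-hand and right-hand sides of each reaction, this group stands directly on C6, an atom whose bonds change.

The structures of reactants and products were optimised once, at B3LYP-D3(BJ)/def2-SVP, and both levels use them; the four reaction energies are electronic energies, computed for the gas phase; one definition serves both members: right-hand side less left-hand side, taken between the reactant and the product, each at its lowest located minimum; lower means more negative or less positive, and a lower member is named only where the two differ by more than 1.0 kcal/mol.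

The isopropoxy member's reaction energy at B3LYP-D3(BJ)/def2-SVP amounts to 3.5 kcal/mol, the pentafluorophenyl member's to 0.5 kcal/mol; the difference comes to 3.0 kcal/mol, and the lower value belongs to the pentafluorophenyl member.

The isopropoxy member has a reaction energy of 6.2 kcal/mol at ωB97M-V/def2-TZVP, the pentafluorophenyl member one of 1.3 kcal/mol, so that the pentafluorophenyl member lies 4.9 kcal/mol lower.

Subtracting the isopropoxy member's reaction energy from the pentafluorophenyl member's gives the energy of a formal exchange: the pentafluorophenyl member's reaction forwards, the isopropoxy member's backwards.

The step from B3LYP-D3(BJ)/def2-SVP to ωB97M-V/def2-TZVP changes the reaction energy of the isopropoxy member by +2.7 kcal/mol and that of the pentafluorophenyl member by +0.8 kcal/mol; with its sign, the difference is -3.0 kcal/mol before and -4.9 kcal/mol after the change, 1.9 kcal/mol apart.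

The count for this class covers 350 pairs built from 307 reactions: signs aside, the median is 2.2 kcal/mol for a reaction energy's shift and 0.8 kcal/mol for a difference's change, and 1.4 kcal/mol bounds the change in eight pairs out of ten; for the 259 pairs that can be ranked at B3LYP-D3(BJ)/def2-SVP, the ranking at ωB97M-V/def2-TZVP is the same in 214, reversed in none and too close to call in 45; that count includes this pair.

On a further pair from this class, the difference at B3LYP-D3(BJ)/def2-SVP is kept as the estimate at ωB97M-V/def2-TZVP, with 1.4 kcal/mol either way covering eight cases out of ten; the ranking is kept in 214 of 259 ranked pairs; single reaction energies are shifted at least twice as much, 2.2 kcal/mol against 0.8 kcal/mol in the median; agreement between the two settings is counted; the accuracy of either level is a separate matter.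

For this pair the rule is off by 1.9 kcal/mol, a miss outside the 1.4 kcal/mol that covers eight pairs in ten; the ranking is the same both times: the pentafluorophenyl member lies lower at B3LYP-D3(BJ)/def2-SVP and at ωB97M-V/def2-TZVP.

How often such an estimate holds was counted on some computed cases of the class; for further cases it may hold less often.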